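Notes to self on a forecast-versus-calculation check. What the forecaster could see: the two drawn molecules, the list of bonds that change, the level and the medium. What it had no view of: any computed energy, length or bond order. The reaction is `N#C[c:2]1[cH:4][cH:9]o[cH:7]1.C1CC1[CH:6]=[O:3]>>N#C[C:2]1=[CH:4][C@H:9]2O[C@@H:7]1[C@@H:6](C1CC1)[O:3]2`. For names, partner A is `N#C[c:2]1[cH:4][cH:9]o[cH:7]1`, which bears C2, C4, C7 and C9, and partner B is `[O:3]=[CH:6]C1CC1`, which bears O3 and C6. Read off the drawings: C7-C6 forms and C9-O3 forms, and with C2 and C4 these reacting atoms make a ring of six atoms at the transition state, which is the endo one. The cyano group sits on C2 and the cyclopropyl ring on C6. In the product an oxygen bridges C7 and C9.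

The forecast, briefly. The forecaster reasoned that the furan ring would have to give up its cyclic stabilisation as its two end carbons pyramidalise. It thought a carbonyl group should be a poor reaction partner for a carbon diene, since its double bond was thought to be strong and polarised. The forecaster argued that the cyano group would pull electron density out of the diene, and that this should weaken the interaction further. With neither acid nor catalyst present, and with the count starting from separate molecules, the barrier was expected to be high, and the forecaster assumed that lost translational and rotational freedom would add to it. On the geometry, the forecaster pictured the carbonyl carbon as the electrophilic end that should bond to C7, the furan carbon it mistakenly judged more nucleophilic (the cyano group on C2 leaves C9 the more nucleophilic one). The carbon-carbon contact was therefore expected to be the tighter of the two, with the carbon-oxygen contact expected to stay longer. The forecaster reasoned that the adduct would be weakly bound, and it concluded that the transition state should be central.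

Now the computed side, geometry to start with. The optimised saddle point has a C7-C6 distance of 1.87 Å at the transition state. The forecast of 2.05 Å for C7-C6 was 0.18 Å too long. The other new contact comes out as a C9-O3 distance of 1.97 Å. On that oxygen end, the forecast of 2.35 Å for C9-O3 was 0.38 Å too long.

Next question: how far along are the bonds? Convention to remember: charges are IAO charges and bond orders are Wiberg bond orders in the IAO basis, at B3LYP-D3(BJ)/def2-SVP. In these terms C7-C6 stands at 62% of its change in bond order at the transition state, and C9-O3 stands at 42% of its change in bond order. Across both, the two forming bonds have made 52% of their change in bond order on average. As for where the saddle point lies on the path, the blind forecast that the transition state would be central holds: the transition state is central.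

Finally the energies. Convention: unless something else is named, an energy here is a free energy (harmonic, 1 atm) at ωB97M-V/def2-TZVP on geometries from B3LYP-D3(BJ)/def2-SVP in the gas phase, and a barrier is counted from the separated molecules. To see where the cost sits, note that the 30.4 kcal/mol of electronic energy to distort partner A, the 20.9 kcal/mol of electronic energy to distort partner B and the electronic interaction energy of -24.0 kcal/mol between them add up to the barrier of 27.3 kcal/mol in electronic energy above the separated molecules at B3LYP-D3(BJ)/def2-SVP in the gas phase. The adduct side comes with a 22.0 kcal/mol reaction energy in free energy (harmonic, 1 atm) between the separate, relaxed molecules of the two sides at ωB97M-V/def2-TZVP//B3LYP-D3(BJ)/def2-SVP in the gas phase. At this level, that puts the adduct above the separated molecules in free energy, higher than the guess of a weakly bound adduct suggested. The climb itself is a 43.4 kcal/mol barrier in free energy (harmonic, 1 atm) above the separated molecules at ωB97M-V/def2-TZVP//B3LYP-D3(BJ)/def2-SVP in the gas phase. For the height, the blind forecast of 37.0 kcal/mol for the barrier in free energy (harmonic, 1 atm) above the separated molecules at ωB97M-V/def2-TZVP//B3LYP-D3(BJ)/def2-SVP in the gas phase was 6.4 kcal/mol too low.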